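The path starts at its reactant end, before any bond has started to change, with two separate molecules and no bond between them. The reaction as drawn is `C/[N+:1]([CH2-:9])=[CH:6]\C#N.CC(=O)N[CH:3]=[CH2:7]>>CC(=O)N[C@@H:3]1[CH2:9][N:1](C)[C@@H:6](C#N)[CH2:7]1`. The step drawn here, read from left to right, is a 1,3-dipolar cycloaddition of an azomethine ylide to an alkene.

The ylide is `C/[N+:1]([CH2-:9])=[CH:6]\C#N`. Its three-atom chain runs C9, N1, C6. C9 is a methylene end and bears the formal minus charge. N1 bears the formal plus charge and a methyl group; as drawn, it is linked to C9 by a single bond and to C6 by a double bond. C6, the other end of the chain, carries one hydrogen and a cyano group, whose carbon is bonded directly to C6. The two ends of the ylide are therefore different: one is a bare methylene, the other a carbon with a cyano group.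

The alkene is `CC(=O)N[CH:3]=[CH2:7]`. Its double bond is C7-C3. C7 is a terminal methylene with two hydrogens. C3 carries one hydrogen and the nitrogen of an acetamide group, and that nitrogen bears one hydrogen and an acetyl group. The two ends of the alkene also differ, with a substituent at C3 and none at C7.

The labels of the product say which end meets which. The cyano-bearing C6 bonds to the terminal C7, in the new bond C6-C7. The methylene end C9 bonds to C3, which carries the amide nitrogen, in the new bond C9-C3. Two bonds form and none breaks. C7-C3 drops to a single bond, and so does N1-C6.

The product is `CC(=O)N[C@@H:3]1[CH2:9][N:1](C)[C@@H:6](C#N)[CH2:7]1`. It is a five-membered ring of four carbons and one nitrogen. Read around the ring, the atoms are N1, C6, C7, C3 and C9, and C9 closes back onto N1. N1 keeps its methyl group and carries no formal charge as drawn. C6 keeps the cyano group and C3 the acetamide nitrogen, and each of these two ring carbons has one hydrogen and is drawn as a stereocentre. C7 stands between them as a ring methylene, and C9 is the other ring methylene. The saddle point between these two ends has the exo shape.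

Counted from the complex of the two partners, the energies are electronic, at B3LYP-D3(BJ)/def2-SVP in the gas phase; how far a bond has come is measured by the share made of its change in Wiberg bond order from end to end of the path. 9.4 kcal/mol is the barrier, -39.1 kcal/mol the reaction energy. The saddle point in numbers: C6-C7 2.38 Å (bond order 0.29) and C9-C3 2.31 Å (bond order 0.31). On the mean the two forming bonds have come 31% of their way at the saddle point; the 258 steps of its class computed alike show a median of 27%, eight of ten between 20% and 30%: this step lies at the upper edge of that span, within a point of its end. Of these steps the half with a reaction energy of -43.0 kcal/mol or under has its saddle points at a median of 26%, the other half at 27%: within a point of each other: in this class the two halves do not part; this step is of the less downhill half. Its class beside two others computed alike, in the order of their median reaction energies; each gives that median and the median of how far the bonds have come at the saddle points: this step's class, 258 steps: -43.0 kcal/mol, 27%; a [3,3]-sigmatropic rearrangement of an allylic imidate to an amide (the Overman type), 90 steps: -19.1 kcal/mol, 45%; a 1,3-shift of a silyl group from nitrogen to oxygen, 46 steps: +9.2 kcal/mol, 51%. Eight of ten or more of the steps of this step's class keep within 7 points of its median; allow for as much on a next step of the class. For steps of this kind the more reliable ωB97M-V/def2-TZVP puts the reaction energy about 9 kcal/mol lower than B3LYP-D3(BJ)/def2-SVP does, which would make it about -48 kcal/mol for this step. At ωB97M-V/def2-TZVP the median reaction energy for this step's class would be about -52 kcal/mol in place of -43.0 kcal/mol.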